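`C1CC1[C:6]([CH:7]=[CH2:9])=[O:3].C1[CH:4]=[CH:2]1`

The bonds to be made are C9-C4 and O3-C2, in the reaction `C1CC1[C:6]([CH:7]=[CH2:9])=[O:3].C1[CH:4]=[CH:2]1>>C1CC1[C:6]1=[CH:7][CH2:9][C@H:4]2C[C@H:2]2[O:3]1`. The step drawn here, read from left to right, is a hetero-Diels-Alder reaction of a heterodiene with an alkene. The heterodiene is `[CH2:9]=[CH:7][C:6](=[O:3])C1CC1`, a ketone whose carbonyl carbon C6 carries a cyclopropyl group and a vinyl group. Its four reacting atoms run as a chain: O3 is double-bonded to C6, C6 is singly bonded to C7, and C7 is double-bonded to the terminal methylene carbon C9. C7 bears one hydrogen and C9 bears two. The cyclopropyl group on C6 stands outside this chain and takes no part in the bond changes as drawn. The alkene is `[CH:2]1=[CH:4]C1`, cyclopropene, a three-membered ring made of C4, C2 and one methylene carbon, with the double bond between C4 and C2. Each of these two alkene carbons bears one hydrogen and the ring methylene, and neither carries a further substituent. No bond breaks outright in this step. C9-C7 drops to a single bond, C6-O3 drops to a single bond and C4-C2 drops to a single bond, while C7-C6 rises to a double bond. At the saddle point the reacting atoms form a ring of six atoms, and the calculation gives an endo shape. The product `[CH:7]1=[C:6](C2CC2)[O:3][C@@H:2]2C[C@@H:4]2[CH2:9]1` has a new six-membered ring containing O3, fused at C4 and C2 to the three-membered ring of the former alkene, and C6 still carries its cyclopropyl group. Counted from the separated molecules: electronic energies, gas phase, geometries from B3LYP-D3(BJ)/def2-SVP throughout. At B3LYP-D3(BJ)/def2-SVP this step's barrier is 5.6 kcal/mol, at B3LYP-D3(BJ)/def2-TZVP 8.9 kcal/mol: a move by +3.3 kcal/mol. Of its class 153 steps are computed alike: for them that move has a median of +3.8 kcal/mol, and eight of ten lie between +3.0 kcal/mol and +4.5 kcal/mol: this step lies inside that span. The barrier at B3LYP-D3(BJ)/def2-SVP with the class's median added came within 0.8 kcal/mol of the barrier at B3LYP-D3(BJ)/def2-TZVP in eight of ten or more of these steps: allow for as much on a next step of the class. On this step itself 5.6 kcal/mol with the median added gives 9.4 kcal/mol, 0.5 kcal/mol from the 8.9 kcal/mol at B3LYP-D3(BJ)/def2-TZVP: within that allowance.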